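`C1CC1[C:1]([CH:3]=[CH2:4])=[N+:8]=[N-:2]`

How far does the barrier of the step below differ between two kinds of calculation, and what allowance does that give for a next step of its class? On C1 of `[CH2:4]=[CH:3][C:1](=[N+:8]=[N-:2])C1CC1` sit three groups: a cyclopropyl ring, a vinyl group whose inner carbon is C3 and whose methylene end is C4, and a diazo group, with N8 bonded to C1 and carrying the positive formal charge and N2 at the end carrying the negative one. The step as drawn is `C1CC1[C:1]([CH:3]=[CH2:4])=[N+:8]=[N-:2]>>C1CC1[C:1]1=[CH:3][CH2:4][N:2]=[N:8]1`. The step drawn here, read from left to right, is a 1,5-electrocyclisation of a vinyldiazo compound to a 3H-pyrazole. One new bond forms: C4-N2, between the methylene end and the terminal nitrogen. C3-C1 rises to a double bond, and C4-C3 and C1-N8 each drop to a single bond. The product `[CH:3]1=[C:1](C2CC2)[N:8]=[N:2][CH2:4]1` holds a new five-membered ring of C1, C3, C4, N2 and N8, free of formal charges, with C4 now a ring methylene bonded to N2. The geometries come from B3LYP-D3(BJ)/def2-SVP; the barriers, electronic energies in the gas phase, count from the reactant at its lowest located minimum. From B3LYP-D3(BJ)/def2-SVP to B3LYP-D3(BJ)/def2-TZVP this step's barrier goes from 25.7 kcal/mol to 25.9 kcal/mol: by +0.2 kcal/mol. The 65 steps of its class computed alike show +0.1 kcal/mol in the median for that change, eight of ten between -0.6 kcal/mol and +0.3 kcal/mol: this step lies inside that span. In the median the class hardly moves, by +0.1 kcal/mol: what matters is the allowance; for a next step of this class computed alike, add the class's median to its barrier at B3LYP-D3(BJ)/def2-SVP and allow 0.7 kcal/mol either way for the barrier at B3LYP-D3(BJ)/def2-TZVP: of the steps counted, eight of ten or more bear that out. Taken as it is, this step's barrier at B3LYP-D3(BJ)/def2-SVP misses the one at B3LYP-D3(BJ)/def2-TZVP by 0.2 kcal/mol; adding the median gives 25.8 kcal/mol and leaves 0.1 kcal/mol: within the allowance. The 65 steps counted include this step.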